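Before anything changes, read the groups off the drawing: `C[C:4](=[C:6](C)C)/[C:7](O)=[N:9]/N>>C[C:4]1=[C:7](O)[N:9](N)[C:6]1(C)C`. Steps of two public data sets, computed anew, with the same pattern of forming, breaking and order-changing bonds between the same elements make up its class. The reactant is an open chain of four labelled heavy atoms, C6, C4, C7 and N9, with two double bonds in it. What does C6 carry? Two methyl groups and the double bond to C4. And C4? One methyl group, that same double bond, and the single bond to C7. Go along to C7: here you find a hydroxyl group and the double bond to N9. N9 itself carries an amino group, joined through a nitrogen-nitrogen single bond. Count the hydrogens on these four atoms and you get none.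

Which bonds have to change? Look at the two ends of the chain, C6 and N9: C6-N9 forms, and it is the one new bond. Does anything break? No bond is lost outright, and the other three changes are changes of order. C4-C6 drops to a single bond. C7-N9 drops to a single bond. C7-C4 rises to a double bond. And the hydrogens? None changes its place. At the saddle point, the reacting atoms form a ring of four atoms. What is new in the product is a four-membered ring of C4, C7, N9 and C6: C6 holds four single bonds, two of them to its methyl groups, N9 holds three single bonds, to C6, C7 and the amino group, and C4 and C7 keep their methyl and hydroxyl groups on the ring double bond.

Electronic energies in the gas phase, barriers from the minimum at the reactant end of the path; both levels on geometries from B3LYP-D3(BJ)/def2-SVP. 40.1 kcal/mol at B3LYP/def2-SVP, 39.6 kcal/mol at B3LYP-D3(BJ)/def2-SVP: this step's barrier moves by -0.5 kcal/mol between the two. Its class, 261 steps computed alike, has a median of -0.1 kcal/mol for that change, with eight of ten from -0.7 kcal/mol to +0.4 kcal/mol: this step lies inside that span. The class's median move, -0.1 kcal/mol, is small: what counts on a next step of this class computed alike is the allowance: the barrier at B3LYP/def2-SVP with the median added came within 0.6 kcal/mol of the barrier at B3LYP-D3(BJ)/def2-SVP in eight of ten or more of these steps. This step's own sum, 40.0 kcal/mol, misses its barrier at B3LYP-D3(BJ)/def2-SVP by 0.4 kcal/mol: within the allowance; taken as it is, the barrier at B3LYP/def2-SVP misses that at B3LYP-D3(BJ)/def2-SVP by 0.5 kcal/mol; this step is itself among the 261 steps counted.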